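`CS(=O)(=O)[N:2]=[N+:1]=[N-:8].CO/[CH:5]=[CH:6]/C=O`

Same in both reactions: the partner `CO/[CH:5]=[CH:6]/C=O`, with a methoxy group on C5 and an aldehyde group on C6, and an azide unit whose three nitrogens run N2, N1, N8. The step as drawn for the methylsulfonyl member is `CS(=O)(=O)[N:2]=[N+:1]=[N-:8].CO/[CH:5]=[CH:6]/C=O>>CO[C@H:5]1[N:2](S(C)(=O)=O)[N:1]=[N:8][C@@H:6]1C=O`. Two bonds form, N2-C5 and N8-C6, and a five-membered ring closes through N2, N1, N8, C6 and C5. C5-C6 drops to a single bond, and N2-N1 drops to a single bond.

What changes is the one group on N2. In the methylsulfonyl member, `CS(=O)(=O)[N:2]=[N+:1]=[N-:8]`, N2 is bonded to sulfur; in the 3-chlorophenyl member, `[N-:8]=[N+:1]=[N:2]c1cccc(Cl)c1`, it is bonded to a ring carbon. Either way the group sits directly on an atom that gains a bond, and N8 is the other end of the azide unit, with N1 between it and N2. Open questions: how high is the barrier in each member? Does the change show up only at N2-C5, or at N8-C6 too? What happens to the charges on the nitrogens? Where does each reaction end?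

Barriers now. The level is ωB97M-V/def2-TZVP//B3LYP-D3(BJ)/def2-SVP in the gas phase, the energies are given in electronic energy and a barrier is counted from the separated molecules, unless something else is named. In the calculation, going from the methylsulfonyl member to the 3-chlorophenyl member raises the barrier in electronic energy above the separated molecules at ωB97M-V/def2-TZVP//B3LYP-D3(BJ)/def2-SVP in the gas phase by 3.5 kcal/mol, from 16.5 kcal/mol to 20.0 kcal/mol.

On to the two transition states, one at a time. A convention for what comes next: charges are IAO charges and bond orders are Wiberg bond orders in the IAO basis, at B3LYP-D3(BJ)/def2-SVP. The group sits on N2, and the bond to ask about is N2-C5, with its partner N8-C6 beside it. How long are they at the saddle point? N2-C5 at the transition state of the methylsulfonyl member, 2.07 Å, is shorter than N8-C6, 2.14 Å. In the other member, N2-C5 at the transition state of the 3-chlorophenyl member, 2.08 Å, is shorter than N8-C6, 2.14 Å. Side by side, the two members are about the same in the N2-C5 distance, the N8-C6 distance and the charge on C5, all at the transition state. As for the position on the path, the transition state is early in both members.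

Now the atoms. N2 carries the group, and its charge is the place to look. The charge on N2 at the transition state of the 3-chlorophenyl member, -0.18 e, is more positive than that at the transition state of the methylsulfonyl member, -0.47 e. The terminal nitrogen also takes a new bond. The charge on N8 at the transition state of the methylsulfonyl member, -0.11 e, is more positive than that at the transition state of the 3-chlorophenyl member, -0.15 e. On the carbon side, C6 carries -0.24 e on C6 at the transition state of the methylsulfonyl member and -0.26 e on C6 at the transition state of the 3-chlorophenyl member.

Where does each step end? The reaction energy in electronic energy between the separate, relaxed molecules of the two sides at ωB97M-V/def2-TZVP//B3LYP-D3(BJ)/def2-SVP in the gas phase for the 3-chlorophenyl member, -24.6 kcal/mol, is lower than that for the methylsulfonyl member, -22.4 kcal/mol.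

One more look, at the level used for the geometries: the barrier in electronic energy above the separated molecules at B3LYP-D3(BJ)/def2-SVP in the gas phase for the 3-chlorophenyl member, 13.3 kcal/mol, is higher than that for the methylsulfonyl member, 8.5 kcal/mol.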